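Let us put on the board what the forecaster could see. It had the reactant `[H]/N=C(\N)[N:7](C)[CH2:1][CH2:8]C`, the two products `[H]/N=C(N)/[N+:7](C)=[C-:1]/[H]` and `C[CH3:8]`, the list of bonds that change, and the kind of calculation that was asked for. It had no number of that calculation, neither a length nor an energy.

We read the drawing ourselves. In the reactant C1 is bonded to N7, to H1 and to C8. In the products the former H1 sits on C8, in ethane, and C1 keeps N7 and one hydrogen. So C8-H1 forms, C1-H1 breaks and C1-C8 breaks, and the three reacting atoms make a ring of three at the saddle point. The other product is drawn with a positive formal charge on N7 and a negative one on C1.

Now the forecaster's reasoning. The forecaster reasoned that two bonds are given up for one new bond, and that the divalent carbon left behind would store much energy in spite of the donation it pictured from the lone pair on N7. It thought that the back reaction would meet only a small barrier of its own. The forecaster concluded that the forward barrier should be the energy cost of the step plus a small increment. The forecaster argued that a step costing so much energy should have a transition state like its products. We would then expect C1-H1 to be clearly stretched at the saddle point, and C8-H1 should be close to its value in ethane.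

We turn to the geometry. At the saddle point the calculation gives lengths of 1.46 Å for C8-H1 and 1.18 Å for C1-H1 and 2.28 Å for C1-C8 at the transition state. For the two bonds to the hydrogen, C1-H1 at the transition state, 1.18 Å, is shorter than C8-H1, 1.46 Å.

To ask how far each bond has changed we need a convention: by bond order is meant the Wiberg bond order in the IAO basis, by charge the IAO charge, at B3LYP-D3(BJ)/def2-SVP on the data set's geometries. On the carbon-carbon bond the calculation gives a C1-C8 bond order of 0.53 at the transition state, and C1-C8 has made 47% of its change in bond order. For the hydrogen we find that C1-H1 has made 30% of its change in bond order, and that C8-H1 has made 29% of its change in bond order. Set beside the carbon-carbon bond, C1-C8 is further along than C1-H1 at the transition state, and at the transition state, C8-H1 is less advanced than C1-C8. Over the whole triangle, on average the three forming and breaking bonds stand at 36% of their change in bond order at the transition state. The neighbour on the board is N7, and there the calculation gives a C1-N7 bond order of 1.27.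

Next we need energies, and a word on how they are counted: what follows is electronic energy at B3LYP-D3/TZVP in the gas phase wherever nothing else is named, with each barrier counted from the reactant as the data set optimised it on its own. The RGD1 data set reports no path followed from this saddle point at a DFT level; it assigned the saddle point to this reaction with a trained classifier; the energies, at B3LYP-D3/TZVP, are the set's own, and the bond orders and charges are ours, at B3LYP-D3(BJ)/def2-SVP on the set's geometries. The calculation gives a 73.2 kcal/mol barrier in electronic energy at B3LYP-D3/TZVP in the gas phase (above the reactant as the data set optimised it on its own). For the two sides of the step it gives a 53.5 kcal/mol reaction energy in electronic energy at B3LYP-D3/TZVP in the gas phase (between the molecules of the two sides, each as the data set optimised it on its own). For the way back it gives a 19.7 kcal/mol reverse barrier in electronic energy at B3LYP-D3/TZVP in the gas phase (above the separate products, each as the data set optimised it on its own). At this level, and counted this way, that is higher than the small barrier the forecaster expected for the back reaction.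

Now we go down the board item by item. On the barrier: the blind forecast of 76.0 kcal/mol for the barrier in electronic energy at B3LYP-D3/TZVP in the gas phase (above the reactant as the data set optimised it on its own) came out 2.8 kcal/mol too high. On the place of the saddle point between the two sides: the blind forecast that the transition state would be late does not hold: the transition state is early. On the new bond to the hydrogen: the blind forecast of 1.25 Å for C8-H1 at the transition state came out 0.21 Å too short. On the old bond to the hydrogen: the forecast of 1.45 Å for C1-H1 came out 0.27 Å too long.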